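In `N[CH2:7][C:4](OO)=[CH2:9]>>N[C@@H:7]1[CH2:9][C@@H:4]1OO` the bonds to be made are C4-H7 and C7-C9, and the bond to be broken is C7-H7. The bonds that change in this step: a carbon-carbon bond forms, a carbon-hydrogen bond forms, a carbon-hydrogen bond breaks and a carbon-carbon double bond becomes a single bond; the members of its class, steps that start from one molecule, drawn from a public data set and recomputed here, share this pattern. The sorting looks at the changing bonds and at which of them share an atom, at nothing beyond in the molecule; the members hold up to 9 non-hydrogen atoms. The reactant, `[CH2:9]=[C:4]([CH2:7]N)OO`, is an open-chain alkene with three carbons in its backbone. C4 is the inner alkene carbon: it carries the hydroperoxy group, a double bond to the methylene end C9, and a single bond to C7. C7 is a saturated carbon bearing the amino group and two hydrogens, one of which is H7. H7 passes from C7 to C4: C7-H7 breaks and C4-H7 forms, a shift between neighbouring carbons. C7-C9 forms, joining the far end of the alkene to the amino-bearing carbon, and C4-C9 drops to a single bond. At the saddle point the reacting atoms C4, C7, C9 and H7 form a ring of four atoms. The product, `N[C@@H:7]1[CH2:9][C@@H:4]1OO`, is a cyclopropane, with C4, C7 and C9 as its three-membered ring; C4 now bears the hydroperoxy group and the former H7, C7 the amino group and one hydrogen, and C9 two hydrogens. Counted from the minimum at the reactant end of the path: electronic energies, gas phase, geometries from B3LYP-D3(BJ)/def2-SVP throughout. Between B3LYP/def2-SVP and B3LYP-D3(BJ)/def2-SVP this step's barrier moves by -0.4 kcal/mol: from 60.5 kcal/mol to 60.1 kcal/mol. Its class, 53 steps computed alike, has a median of +0.1 kcal/mol for that change, with eight of ten from -0.6 kcal/mol to +0.7 kcal/mol: this step lies inside that span. A small median move, +0.1 kcal/mol: the allowance is what to mind; for a next step computed alike expect the barrier at B3LYP-D3(BJ)/def2-SVP within 0.7 kcal/mol of its barrier at B3LYP/def2-SVP plus the class's median: the sum lay that near in eight of ten or more of the steps counted. Taken as it is, this step's barrier at B3LYP/def2-SVP misses the one at B3LYP-D3(BJ)/def2-SVP by 0.4 kcal/mol; the class's median added gives a sum of 60.6 kcal/mol, 0.5 kcal/mol away: within the allowance; here the barrier at B3LYP/def2-SVP taken as it is lies nearer than the sum. The 53 steps counted include this step.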